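What barrier does the step below have, and how long are the two bonds to the moving hydrogen at its transition state?

The drawn reaction is `c1ccc(cc1)-n1ncc2c(NCc3ccco3)n[c:5](nc21)[CH3:3].C1(=O)c2c(C([N:4]1[O:9])=O)cccc2>>c1cccc(c1)-n1c2n[c:5](nc(c2cn1)NCc1ccco1)[CH2:3].c1cccc2c1C([N:4]([OH:9])C2=O)=O`. On the left, the substrate carries a methyl group, C3, on the ring carbon C5, which lies between two ring nitrogens. A phenyl group stands on another ring nitrogen of the fused system, and a furan ring is tied to it through an amine nitrogen. The phthalimide oxyl beside it is a five-membered imide ring fused to a benzene ring, with an oxygen radical on the imide nitrogen. That oxygen is O9 and that nitrogen is N4. On the right, C3-H3 breaks and H3-O9 forms, so C3 is a methylene end on C5 and O9 bears the former H3. As drawn, the step is a hydrogen atom transfer to the phthalimide N-oxyl radical.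

The forecaster had the structures, the changing bonds, the method and the questions, and no number. The forecaster reasoned that the oxygen radical of the oxyl would be electrophilic, and that abstraction from benzylic positions would supply an intrinsic electronic barrier as the base value. It reasoned that the electron-withdrawing diazine ring would make the methyl hydrogens less hydridic. Polar stabilisation of the transition state should then be weak, and that should raise the barrier somewhat. The forecaster thought that some binding of the two partners would be lost at the more constrained transition state, and that this would raise the value further. For the geometry, the forecaster reasoned that H3 should lie a little closer to O9 than to C3, because an oxygen-hydrogen bond should be intrinsically shorter.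

Now the calculation. Both geometries and energies were taken from OrbMol v2, which is a neural network potential. The potential approximates ωB97M-V with def2-TZVPD. Electronic energies were corrected by a small network taught on related steps at the potential's target DFT level. Barriers count from the complex of the two partners, as gas-phase electronic energy.

For the hydrogen transfer the calculation arrives at a 25.8 kcal/mol barrier. The blind guess of 16.0 kcal/mol for the barrier lies 9.8 kcal/mol under the calculated value. The step as drawn carries a 12.0 kcal/mol reaction energy, from one end of the path to the other, where the products lie together as one complex. The start is one located arrangement of the partners, in one conformer, which need not be the lowest.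

Next come the bonds beside the moving hydrogen. The link from the methyl carbon to the ring has C3-C5 measuring 1.50 Å at the start of the path, C3-C5 measuring 1.46 Å in the transition structure and C3-C5 measuring 1.41 Å at the path's end. Inside the oxyl the computed structures have an N4-O9 distance of 1.25 Å in the path's first minimum, N4-O9 measuring 1.32 Å at the transition state and N4-O9 measuring 1.36 Å at the product end of the path.

The two bonds of the question remain. The methyl group of the substrate has C3-H3 measuring 1.09 Å at the reactant end of the path, and the saddle point has C3-H3 at 1.36 Å at the saddle. The guess of 1.31 Å for C3-H3 is 0.05 Å shorter than the calculated value. The hydroxy group of the product has H3-O9 measuring 0.98 Å at the path's product end, and the saddle point has H3-O9 at 1.17 Å at the saddle. The forecast of 1.20 Å for H3-O9 is 0.03 Å longer than the calculated value. The electronic energies hold no zero-point energy, and a hydrogen moves in this step. The drawing leaves out a hydrogen bond from the former H3 to a ring nitrogen (one bond from C5), present at the end.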